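Two carbonyl groups stand side by side in the reactant, and a terminal alkyne ends the chain: `C[C:3](=O)[C:7](=O)[C:4]#[CH:8]>>C[C:3](=O)[CH:8]=[C:4]=[C:7]=O`. By its class are meant the steps of two public data sets, computed anew, that share its pattern of bonds formed, broken and changed in order between the same elements.

What sits at each reacting atom in the reactant? C3 is a ketone carbon: it bears a methyl group and a doubly bonded oxygen, and its third bond runs to C7. C7 is a second ketone carbon with its own doubly bonded oxygen, joined to C3 on one side and to C4 on the other. C4 is the inner carbon of the alkyne and bears no hydrogen. C8 is the outer carbon of the alkyne and bears one hydrogen. From the methyl group, the carbon skeleton runs through C3, C7, C4 and C8 without a branch.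

Which bonds change? The acetyl group, made up of the methyl group, C3 and its oxygen, stands on C7 in the reactant and on C8 in the product. C7-C3 breaks and C3-C8 forms. Two further bonds change their order as drawn: C7-C4 rises to a double bond, and C4-C8 drops to a double bond.

What is new in the product? Three cumulated double bonds now run from C8 through C4 and C7 to the oxygen on C7. C8 bears the acetyl group and its hydrogen, and C7 bears no carbon other than C4.

What do the reacting atoms form at the saddle point? C3, C7, C4 and C8 form a ring of four atoms there.

On geometries from B3LYP-D3(BJ)/def2-SVP throughout: electronic energies in the gas phase, with barriers from the minimum at the reactant end of the path.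

The barrier of this step: 61.1 kcal/mol at B3LYP/def2-SVP; 60.0 kcal/mol at B3LYP-D3(BJ)/def2-SVP; the move, -1.1 kcal/mol.

That move has a median of -0.9 kcal/mol in its class (32 steps computed alike) and runs from -1.7 kcal/mol to -0.5 kcal/mol in eight of ten: this step lies inside that span.

Add the class's median to a barrier at B3LYP/def2-SVP: in eight of ten or more of these steps the sum lay within 0.8 kcal/mol of the barrier at B3LYP-D3(BJ)/def2-SVP; on a next step of the class allow for as much.

On this step itself 61.1 kcal/mol with the median added gives 60.2 kcal/mol, 0.2 kcal/mol from the 60.0 kcal/mol at B3LYP-D3(BJ)/def2-SVP: within that allowance; without the median added the miss is 1.1 kcal/mol; this step is one of the 32 steps counted.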